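Look at what sits on the reacting atoms in `C/[N:5]=[N+:1](\[O-:6])[C@@H:4](C)N>>C/[N:5]=[N:1]\[O:6][CH:4](C)N`: C4 bears a hydrogen, a methyl group and an amino group, and its fourth bond goes to N1. The steps classed with this one are steps that start from one molecule, taken from a public data set and computed anew; they share one pattern of bonds with it: a carbon-oxygen bond forms and a carbon-nitrogen bond breaks. The class takes in which changing bonds share an atom and leaves out all else in a structure; in size the members go up to 10 non-hydrogen atoms. What is the reactant? It is an open-chain azoxy compound: N1 carries O6, with a formal plus charge on N1 and a formal minus charge on O6, and N1 stands in a double bond to N5, which bears a methyl group. And C4? As drawn it is a stereocentre with its configuration given, and it is the atom that changes partners. C4-N1 breaks and C4-O6 forms, which takes C4 from a nitrogen to the oxygen on that same nitrogen. At the saddle point C4, N1 and O6 form a ring of three atoms, and N5 lies outside it. What do you find in the product? You find an uncharged molecule with O6 bridging N1 and C4, N1 left with O6 and N5 as its neighbours, and C4 drawn with no configuration given. Electronic energies in the gas phase, barriers from the minimum at the reactant end of the path; both levels on geometries from B3LYP-D3(BJ)/def2-SVP. This step's barrier reads 49.9 kcal/mol at B3LYP/def2-SVP and 50.4 kcal/mol at B3LYP-D3(BJ)/def2-SVP, a move by +0.5 kcal/mol. Its class, 145 steps computed alike, has a median of +0.8 kcal/mol for that change, with eight of ten from +0.2 kcal/mol to +1.2 kcal/mol: this step lies inside that span. What to allow for on a next step of this class computed alike: 0.6 kcal/mol around the barrier at B3LYP/def2-SVP with the class's median added, as in eight of ten or more of these steps. If nothing is added, this step's barrier at B3LYP/def2-SVP is 0.5 kcal/mol off the one at B3LYP-D3(BJ)/def2-SVP; the class's median added gives a sum of 50.7 kcal/mol, 0.3 kcal/mol away: within the allowance. This step belongs to the 145 steps counted.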